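`C/[N+:3]([CH2-:1])=[CH:2]/c1ccc(F)cc1.CC(=O)[C:4]#[CH:7]`

Student: In this reaction, which new bond forms first, and where on the path does the transition state lie?

Tutor: Start with the ring of five atoms in which the bonds change: C1, N3 and C2 on one side, C4 and C7 on the other. Here is the reaction as drawn, with those labels on the atoms: `C/[N+:3]([CH2-:1])=[CH:2]/c1ccc(F)cc1.CC(=O)[C:4]#[CH:7]>>CC(=O)[C:4]1=[CH:7][CH2:1][N:3](C)[C@H:2]1c1ccc(F)cc1`. As drawn, from left to right, this step is a 1,3-dipolar cycloaddition of an azomethine ylide to an alkyne.

Now read the two structures slowly. In `[CH2-:1]/[N+:3](C)=[CH:2]\c1ccc(F)cc1`, C1 is a methylene end with a formal negative charge, joined to N3. N3 carries a formal positive charge and a methyl group, and it is double-bonded to C2. C2 bears one hydrogen and the fluorophenyl ring. In `[CH:7]#[C:4]C(C)=O`, C4 and C7 are joined by a triple bond; C4 bears the acetyl group and C7 bears a hydrogen.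

Set these beside the product, `CC(=O)[C:4]1=[CH:7][CH2:1][N:3](C)[C@H:2]1c1ccc(F)cc1`, which has a five-membered ring. C2-C4 forms, and C1-C7 forms. C2-N3 drops to a single bond, and C4-C7 drops to a double bond. N3 keeps its methyl group and carries no formal charge in the product. The fluorophenyl ring stays on C2 and the acetyl group stays on C4. Two bonds have to form in this one step, and the drawing leaves open how they share the path.

Two conventions come next, for the numbers along that path. The bond orders are of Wiberg's kind, in the IAO basis and the charges are IAO charges. Unless something else is named, an energy here is an electronic energy at B3LYP-D3(BJ)/def2-SVP in the gas phase, and a barrier is counted from the complex of the two partners.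

Take the atom pairs C1 and C7, and C2 and C4: the point at 1% of the stretch of the path in which the bonds change has an electronic energy at B3LYP-D3(BJ)/def2-SVP in the gas phase of 0.9 kcal/mol above the complex of the two partners, with 2.91 Å for C2-C4 (bond order 0.05), 2.60 Å for C1-C7 (0.13).

Where does the transition state lie? The transition state is reached at 11% of the stretch of the path in which the bonds change. For the height of that point, the calculation gives a barrier of 1.6 kcal/mol at B3LYP-D3(BJ)/def2-SVP in the gas phase, in electronic energy, above the complex of the two partners. Beside it stands a barrier of 3.2 kcal/mol at ωB97M-V/def2-TZVP//B3LYP-D3(BJ)/def2-SVP in the gas phase, in electronic energy, above the complex of the two partners.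

Do C1-C7 and C2-C4 change together or one after the other? Along the path C1-C7 changes before C2-C4. Bond by bond, C1-C7 reaches half of its change at 24% of the stretch of the path in which the bonds change, and C2-C4 reaches half of its change at 65% of that stretch.

Look again at the pairs C1 and C7, and C2 and C4: the point at 24% of the stretch of the path in which the bonds change has an electronic energy at B3LYP-D3(BJ)/def2-SVP in the gas phase of 1.3 kcal/mol below the complex of the two partners, with 2.80 Å for C2-C4 (bond order 0.14), 2.00 Å for C1-C7 (0.55). At 24% of that stretch the path is not yet at its end: the energy there lies 71.8 kcal/mol above the minimum at the product end of the path. The step as a whole carries a reaction energy of -73.1 kcal/mol at B3LYP-D3(BJ)/def2-SVP in the gas phase, in electronic energy, between the minima at the two ends of the path.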